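`COC(OC)/[CH:6]=[S+:2]/[O-:3].FC(F)(F)[C:8]#[CH:5]`

The reacting atoms form a ring of five atoms at the saddle point: C6, S2, O3, C8 and C5, in that order around it. The step as drawn: `COC(OC)/[CH:6]=[S+:2]/[O-:3].FC(F)(F)[C:8]#[CH:5]>>COC(OC)[C@H:6]1[S:2][O:3][C:8](C(F)(F)F)=[CH:5]1`. The step drawn here, read from left to right, is a 1,3-dipolar cycloaddition of a sulfine (a thiocarbonyl oxide) to an alkyne.

On the left, C6 carries one hydrogen and a carbon bearing two methoxy groups, and it is double-bonded to S2. S2 has the formal positive charge, and O3, bonded to S2, has the formal negative one. In the other reactant, C5 is the end carbon of the triple bond with its hydrogen, and C8 carries the trifluoromethyl group. Two bonds form, C6-C5 and O3-C8. C6-S2 drops to a single bond. C5-C8 is drawn triple on the left and double on the right. The formal charges on S2 and O3 are gone on the right.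

The saddle point and the minima on both sides were optimised at B3LYP-D3(BJ)/def2-SVP in the gas phase, and every other level here is a single point on those geometries. How high is the saddle point above the two reactants at that level? How far does the number differ at the other levels? And what does each level give for the energy between the two sides of the step? Convention for these notes: barriers are counted from the separated molecules; unless something else is named they are given in electronic energy, in the gas phase, at B3LYP-D3(BJ)/def2-SVP.

Shifts before barriers, so that the differences stay in my head. One term of the geometry's own level gets its own note: at B3LYP-D3(BJ)/def2-SVP, in electronic energy, the D3(BJ) dispersion term lowers the barrier, counted from the separated molecules, by 8.0 kcal/mol. Same basis set, a different functional next: set against B3LYP-D3(BJ)/def2-SVP, ωB97X-D/def2-SVP//B3LYP-D3(BJ)/def2-SVP raises the barrier, counted from the separated molecules, by 4.7 kcal/mol, both in electronic energy in the gas phase. Then the same functional with the other basis set: set against B3LYP-D3(BJ)/def2-SVP, B3LYP-D3(BJ)/def2-TZVP//B3LYP-D3(BJ)/def2-SVP raises the barrier, counted from the separated molecules, by 9.5 kcal/mol, both in electronic energy in the gas phase. The last level changes functional and basis set in one go: set against B3LYP-D3(BJ)/def2-SVP, ωB97M-V/def2-TZVP//B3LYP-D3(BJ)/def2-SVP raises the barrier, counted from the separated molecules, by 11.0 kcal/mol, both in electronic energy in the gas phase.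

Now the barriers themselves, in the same order of levels. For the step as drawn the calculation has a barrier of 5.7 kcal/mol in electronic energy above the separated molecules at B3LYP-D3(BJ)/def2-SVP in the gas phase. Then comes a barrier of 13.7 kcal/mol in electronic energy above the separated molecules at B3LYP/def2-SVP//B3LYP-D3(BJ)/def2-SVP in the gas phase. Next stands a barrier of 10.4 kcal/mol in electronic energy above the separated molecules at ωB97X-D/def2-SVP//B3LYP-D3(BJ)/def2-SVP in the gas phase. After it stands a barrier of 15.2 kcal/mol in electronic energy above the separated molecules at B3LYP-D3(BJ)/def2-TZVP//B3LYP-D3(BJ)/def2-SVP in the gas phase. The sequence ends with a barrier of 16.7 kcal/mol in electronic energy above the separated molecules at ωB97M-V/def2-TZVP//B3LYP-D3(BJ)/def2-SVP in the gas phase.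

The two sides of the step get the same treatment, level by level. The computed step opens with a reaction energy in electronic energy between the separate, relaxed molecules of the two sides at B3LYP-D3(BJ)/def2-SVP in the gas phase that comes to -73.4 kcal/mol. Then comes a reaction energy in electronic energy between the separate, relaxed molecules of the two sides at B3LYP/def2-SVP//B3LYP-D3(BJ)/def2-SVP in the gas phase that comes to -67.0 kcal/mol. Next stands a reaction energy in electronic energy between the separate, relaxed molecules of the two sides at ωB97X-D/def2-SVP//B3LYP-D3(BJ)/def2-SVP in the gas phase that comes to -77.9 kcal/mol. After it stands a reaction energy in electronic energy between the separate, relaxed molecules of the two sides at B3LYP-D3(BJ)/def2-TZVP//B3LYP-D3(BJ)/def2-SVP in the gas phase that comes to -53.3 kcal/mol. The notes close on a reaction energy in electronic energy between the separate, relaxed molecules of the two sides at ωB97M-V/def2-TZVP//B3LYP-D3(BJ)/def2-SVP in the gas phase that comes to -60.4 kcal/mol.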